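What does the drawing of the reactant commit us to, before any energy is known? `COC1=CC(=O)[C@H]1C(F)F` is a four-membered ring that holds one carbon-carbon double bond and one ketone carbonyl. The labelled form, `CO[C:3]1=[CH:5][C:6](=O)[C@H:7]1C(F)F`, places a methoxy group on C3, a hydrogen on C5, the carbonyl oxygen on C6, and a hydrogen and a difluoromethyl group on C7. C7 is joined to both C3 and C6, and C5 stands between C3 and C6 on the other side of the ring.

What has to change to reach an open chain? The E-alkene path is `CO[C:3]1=[CH:5][C:6](=O)[C@H:7]1C(F)F>>CO/[C:3]([CH:5]=[C:6]=O)=[CH:7]/C(F)F`, and the Z-alkene path is `CO[C:3]1=[CH:5][C:6](=O)[C@H:7]1C(F)F>>CO/[C:3]([CH:5]=[C:6]=O)=[CH:7]\C(F)F`. Read side by side, the two drawings give one list for both paths. C6-C7 breaks, C6-C5 rises to a double bond, C3-C7 rises to a double bond, and C5-C3 drops to a single bond. C6 ends up as the central carbon of a ketene.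

So where do the paths part? They part only in the arrangement around the new C3-C7 double bond. In the E-alkene `CO/[C:3]([CH:5]=[C:6]=O)=[CH:7]/C(F)F` the difluoromethyl group on C7 stands opposite the methoxy group on C3, on the side of the ketene arm that starts at C5. In the Z-alkene `CO/C(C=C=O)=C\C(F)F` the difluoromethyl group stands on the side of the methoxy group.

Can the structures alone tell us which path has the lower barrier? The forecaster reasoned that the two paths would differ only in the sense of rotation at C7. It reasoned that the difluoromethyl group would swing inward on the way to the E-alkene and outward on the way to the Z-alkene. The forecaster thought that the carbon-fluorine antibonding orbitals of that group would accept density from the breaking C6-C7 bond. The forecaster assumed that this interaction would be available only on inward rotation. The forecaster judged that the inward group would meet a slender ketene arm, and that the outward group would stand next to the methoxy group. The forecaster expected that the E-alkene path would have the lower barrier.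

Barriers are counted from the reactant at its lowest located minimum; unless something else is named they are given in electronic energy, in the gas phase, at ωB97M-V/def2-TZVP//B3LYP-D3(BJ)/def2-SVP. On the height of the two saddle points, the blind forecast that the E-alkene path would have the lower barrier does not hold: the barrier in electronic energy above the reactant at its lowest located minimum at ωB97M-V/def2-TZVP//B3LYP-D3(BJ)/def2-SVP in the gas phase on the Z-alkene path, 26.3 kcal/mol, and that on the E-alkene path, 25.5 kcal/mol, are about the same.

How wide is the gap, exactly? The barrier in electronic energy above the reactant at its lowest located minimum at ωB97M-V/def2-TZVP//B3LYP-D3(BJ)/def2-SVP in the gas phase of the E-alkene path and that of the Z-alkene path lie 0.8 kcal/mol apart, which counts as about the same. Is a gap of that size enough to put a name on one path? The E-alkene path and the Z-alkene path lie too close to name a winner.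

A careful reader will next want to look inside the two saddle points. Charges are IAO charges and bond orders are Wiberg bond orders in the IAO basis, at B3LYP-D3(BJ)/def2-SVP. How far has C6-C7 gone on each path, and what does C6 carry at that point? The two paths are about the same in the share of its change in bond order that C6-C7 has made and the charge on C6, all at the transition state. And what of C7, the atom that bears the difluoromethyl group? The charge on C7 at the Z-alkene transition state, -0.31 e, is more positive than that at the E-alkene transition state, -0.35 e.

The other end of each path is still open to question. What do the two products cost, counted from the reactant they share? The reaction energy in electronic energy between the separate, relaxed molecules of the two sides at ωB97M-V/def2-TZVP//B3LYP-D3(BJ)/def2-SVP in the gas phase on the E-alkene path, 3.2 kcal/mol, is lower than that on the Z-alkene path, 6.4 kcal/mol.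

One test remains: what do the barriers look like at the level that supplied the geometries? The barrier in electronic energy above the reactant at its lowest located minimum at B3LYP-D3(BJ)/def2-SVP in the gas phase on the Z-alkene path, 23.9 kcal/mol, and that on the E-alkene path, 23.1 kcal/mol, are about the same.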